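We stand at the reactant end of the path and put the whole step on the board, with its labels: `O=[N+]([O-])c1cccc(/[CH:6]=[CH:3]/[O:7][CH2:5][CH:2]=[CH2:1])c1>>O=[N+]([O-])c1cccc([C@H:6]([CH2:1][CH:2]=[CH2:5])[CH:3]=[O:7])c1`. The step drawn here, read from left to right, is a Claisen-type [3,3]-sigmatropic rearrangement of an allyl vinyl or allyl aryl ether, sulfide or amine.

Let us read the left side slowly. O7 carries two carbons. One is C3, which is double-bonded to C6, and C6 carries the benzene ring with its nitro group meta to the chain. The other is C5, a methylene carbon bonded to C2, and C2 is double-bonded to the terminal carbon C1. Now the right side. C6 carries a hydrogen, the aryl ring, C3 and C1; C3 and O7 make an aldehyde group; C2 and C5 hold the double bond at the end of the chain. Reading across the arrow, C6-C1 forms and O7-C5 breaks. On the drawing, C3-O7 rises to a double bond, C5-C2 rises to a double bond, C6-C3 drops to a single bond and C2-C1 drops to a single bond. Walking round, we pass C6, C1, C2, C5, O7 and C3, a ring of six atoms, and the calculation has that ring in the boat shape at the saddle point.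

Now the conventions for the numbers on our board: here the level is B3LYP-D3(BJ)/def2-SVP in the gas phase, energies are told in electronic energy and a barrier is measured from the minimum at the reactant end of the path, save where something else is named. As for the bonds, charges are IAO charges and bond orders are Wiberg bond orders in the IAO basis.

We keep our eyes on C6-C1 and O7-C5. In the calculation, the point at 3% of the stretch of the path in which the bonds change has an electronic energy at B3LYP-D3(BJ)/def2-SVP in the gas phase of 17.0 kcal/mol above the minimum at the reactant end of the path, with 2.72 Å for C6-C1 (bond order 0.03), 1.53 Å for O7-C5 (0.84).

Where does the transition state lie on this path? The transition state is reached at 38% of the stretch of the path in which the bonds change. The climb to it comes out as a 29.9 kcal/mol barrier in electronic energy above the minimum at the reactant end of the path at B3LYP-D3(BJ)/def2-SVP in the gas phase. Beside it we write a 36.0 kcal/mol barrier in electronic energy above the minimum at the reactant end of the path at ωB97M-V/def2-TZVP//B3LYP-D3(BJ)/def2-SVP in the gas phase.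

How far have the bonds moved at that saddle point? The two forming and breaking bonds have made 44% of their change in bond order at the transition state, on average: by that measure (under 40% early, over 60% late) it is central; where it lies on the way, in per cent of the stretch, is another measure.

Do C6-C1 and O7-C5 change together, or one after the other? Along the path C6-C1 lags behind O7-C5.

At what point of the stretch is each of them half changed? O7-C5 is half changed at 30% of the stretch of the path in which the bonds change, and C6-C1 is half changed at 58% of that stretch. The path has a single stage.

We return to C6-C1 and O7-C5. On the computed path, the point at 77% of the stretch of the path in which the bonds change has an electronic energy at B3LYP-D3(BJ)/def2-SVP in the gas phase of 16.1 kcal/mol above the minimum at the reactant end of the path, with 1.94 Å for C6-C1 (bond order 0.73), 2.42 Å for O7-C5 (0.05).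

The point at 77% of that stretch is not the path's end: its energy stands 27.6 kcal/mol above the minimum at the product end of the path. The calculation finds a reaction energy of -11.5 kcal/mol in electronic energy between the minima at the two ends of the path at B3LYP-D3(BJ)/def2-SVP in the gas phase.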